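`C=C/[CH:2]=[N+:5](/C)[O-:9].c1coc(C[C:1]#[CH:8])n1>>C=C[C@H:2]1[N:5](C)[O:9][C:1](Cc2ncco2)=[CH:8]1`

`C/[CH:2]=[N+:5](/C)[O-:9].c1coc(C[C:1]#[CH:8])n1>>C[C@@H:2]1[N:5](C)[O:9][C:1](Cc2ncco2)=[CH:8]1`

As drawn, from left to right, either reaction is a 1,3-dipolar cycloaddition of a nitrone to an alkyne.

Same in both: the alkyne partner and the nitrone core. The alkyne is terminal. C8 is its end carbon and bears a hydrogen; C1 is the inner carbon, bonded to a methylene that links it to an oxazole ring, at the ring carbon between oxygen and nitrogen. In the nitrone core, C2 is double-bonded to N5 and bears one hydrogen. N5 has the formal positive charge and carries a methyl group and O9, and O9 has the formal negative charge.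

Two new bonds form in both reactions: C2-C8 and O9-C1. C2-N5 drops to a single bond, and C8-C1 goes from triple to double.

One group differs, and it sits directly on C2, an atom that gains a bond: the vinyl member has a vinyl group there, the methyl member a methyl group. The vinyl group's own double bond stays as drawn, outside the new ring.

Each product is a five-membered ring running N5, O9, C1, C8, C2. The methylene-linked oxazole stays on C1, the methyl group stays on N5, and C2 keeps its varied group and its hydrogen.

Each structure is the one optimised in the gas phase, with the solvent model added by a single-point calculation; both members' barriers are counted from the separated molecules; electronic energy and the level B3LYP-D3(BJ)/def2-SVP apply to every barrier here; two barriers that lie 1.0 kcal/mol or less apart count as too close to call. In the gas phase, the vinyl member has a barrier of 9.5 kcal/mol and the methyl member one of 6.2 kcal/mol; between the two lies a gap of 3.3 kcal/mol, the methyl member being the lower. In a conductor-like polarizable continuum model of acetonitrile the barrier is 13.6 kcal/mol for the vinyl member and 11.1 kcal/mol for the methyl member: the methyl member has the lower barrier, by 2.5 kcal/mol. Set against the gas phase, the conductor-like model of acetonitrile moves the vinyl member's barrier by +4.1 kcal/mol and the methyl member's by +4.9 kcal/mol; the gap, the methyl member's barrier less the vinyl member's, goes from -3.3 kcal/mol to -2.5 kcal/mol: a move of 0.8 kcal/mol. Over 334 counted pairs, made of 339 reactions of this class, 4.0 kcal/mol is the median size of a barrier's move and 0.4 kcal/mol that of a gap's; eight of ten gaps move by 0.8 kcal/mol or less; where the gap is called in the gas phase, in 224 pairs, the order holds in the conductor-like model of acetonitrile in 197, turns in 1 and is too close to call in 26; the count takes in this pair too. Where a further pair of the class comes in, the gap in the conductor-like model of acetonitrile is usually found within 0.8 kcal/mol of the gap in the gas phase; a barrier by itself moves by 4.0 kcal/mol in the median, at least twice as far as a gap (0.4 kcal/mol); these numbers leave aside how near the continuum model comes to the truth. This pair's gap moves by 0.8 kcal/mol, within the allowance of 0.8 kcal/mol; the order of the two holds, with the methyl member the lower in the gas phase as in the conductor-like model of acetonitrile.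

How often such an estimate holds was counted on some computed cases of the class; for further cases it may hold less often.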